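`COC(=O)C[N+:6](=[CH2:7])[O-:9].C1C[CH:4]=[CH:1]1>>COC(=O)C[N:6]1[CH2:7][C@H:1]2CC[C@H:4]2[O:9]1`

`c1ccc([N+:6](=[CH2:7])[O-:9])cc1.C1C[CH:4]=[CH:1]1>>c1ccc([N:6]2[CH2:7][C@H:1]3CC[C@H:4]3[O:9]2)cc1`

The two reactions shown share their class: either one, taken from left to right as drawn, is a 1,3-dipolar cycloaddition of a nitrone to an alkene.

The single change between the two reactions is the group on N6: the (methoxycarbonyl)methyl member has a methylene carbon bound to N6 and carrying a methyl ester, and the phenyl member has a benzene ring bound to N6 through one ring carbon. On the left-hand side of each member stand two molecules: a nitrone, in which N6 is doubly bonded to C7 and singly bonded to O9, with a formal positive charge on N6 and a formal negative charge on O9, and cyclobutene, whose double bond joins C1 and C4. On the right-hand side stands one molecule with two bonds that the left-hand side lacks: C7-C1 forms and O9-C4 forms. C7-N6 drops to a single bond, C1-C4 drops to a single bond, and the formal charges are gone. A five-membered ring of N6, C7, C1, C4 and O9 has closed, and it shares C1-C4 with the four-membered ring. The changed group is bound to N6 on both sides, directly on an atom whose bonds change.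

Either member's reaction energy is a difference between the separate, relaxed molecules of the two sides: right-hand side less left-hand side; lower means further towards the negative; at 1.0 kcal/mol or less apart, two reaction energies are too close to call; the four reaction energies are electronic energies, computed for the gas phase; the structures of reactants and products were optimised once, at B3LYP-D3(BJ)/def2-SVP, and both levels use them.

At B3LYP-D3(BJ)/def2-SVP, -43.8 kcal/mol is computed as the reaction energy of the (methoxycarbonyl)methyl member, -45.5 kcal/mol as that of the phenyl member; the phenyl member's reaction energy is the lower of the two, by 1.7 kcal/mol.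

At B3LYP-D3(BJ)/def2-TZVP the reaction energy of the (methoxycarbonyl)methyl member is -36.5 kcal/mol and that of the phenyl member -37.7 kcal/mol; the phenyl member's reaction energy is the lower of the two, by 1.2 kcal/mol.

On paper, the phenyl member's reaction forwards and the (methoxycarbonyl)methyl member's backwards add up to an exchange, whose energy is the phenyl member's reaction energy less the (methoxycarbonyl)methyl member's.

On going from B3LYP-D3(BJ)/def2-SVP to B3LYP-D3(BJ)/def2-TZVP the reaction energy of the (methoxycarbonyl)methyl member shifts by +7.3 kcal/mol, the one of the phenyl member by +7.8 kcal/mol; with its sign, the difference is -1.7 kcal/mol before and -1.2 kcal/mol after the change, 0.5 kcal/mol apart.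

Within the class (542 counted pairs from 654 reactions), 0.6 kcal/mol is the median size of a difference's change, 7.4 kcal/mol that of a reaction energy's shift; in eight pairs out of ten the change is 1.2 kcal/mol or less; a lower member is named at B3LYP-D3(BJ)/def2-SVP in 389 pairs; at B3LYP-D3(BJ)/def2-TZVP that member stays lower in 358, gives way in none, and the call is too close in 31; this pair was itself counted for the class.

If a further pair from the class is to be judged, the difference at B3LYP-D3(BJ)/def2-SVP serves as the estimate at B3LYP-D3(BJ)/def2-TZVP, to within 1.2 kcal/mol eight times out of ten; in 358 of the 389 ranked pairs the lower member stays the same; single reaction energies are shifted at least twice as much, 7.4 kcal/mol against 0.6 kcal/mol in the median; agreement between the two settings is counted; the accuracy of either level is a separate matter.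

The rule, applied to this pair, misses by 0.5 kcal/mol, within the 1.2 kcal/mol allowed; the ranking is the same both times: the phenyl member lies lower at B3LYP-D3(BJ)/def2-SVP and at B3LYP-D3(BJ)/def2-TZVP.

How often such an estimate holds was counted on some computed cases of the class; for further cases it may hold less often.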